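The question is which bonds change in `C[C:4](C)=[S+:3][O-:6].C[C:9]#[C:1]c1ncco1>>C[C:4]1(C)[S:3][O:6][C:1](c2ncco2)=[C:9]1C` and what barrier this step has. C4 carries two methyl groups and is drawn double-bonded to S3, which bears the formal positive charge and is joined to O6, the atom with the formal negative charge. Across the triple bond, C9 carries a methyl group and C1 an oxazole ring, attached through the ring carbon that lies between its nitrogen and its oxygen. As drawn, from left to right, this step is a 1,3-dipolar cycloaddition of a sulfine (a thiocarbonyl oxide) to an alkyne. Two bonds form: C4-C9 joins the carbon of the sulfur end to the methyl-bearing alkyne carbon, and O6-C1 joins the oxygen to the alkyne carbon that bears the oxazole. C4-S3 drops to a single bond, and the triple bond C9-C1 becomes a double bond. The new ring in the product has five atoms and no formal charges: C4 is a saturated ring carbon with its two methyl groups, and the ring double bond has O6 and the oxazole on C1 and the methyl group on C9. Electronic energies in the gas phase, barriers from the complex of the two partners; both levels on geometries from B3LYP-D3(BJ)/def2-SVP. From B3LYP-D3(BJ)/def2-SVP to B3LYP-D3(BJ)/def2-TZVP this step's barrier goes from 25.2 kcal/mol to 29.3 kcal/mol: by +4.1 kcal/mol. Its class, 50 steps computed alike, has a median of +4.8 kcal/mol for that change, with eight of ten from +3.8 kcal/mol to +5.7 kcal/mol: this step lies inside that span. For a next step computed alike expect the barrier at B3LYP-D3(BJ)/def2-TZVP within 1.0 kcal/mol of its barrier at B3LYP-D3(BJ)/def2-SVP plus the class's median: it held in eight of ten or more of these steps. This step's own barriers, 25.2 kcal/mol at B3LYP-D3(BJ)/def2-SVP and 29.3 kcal/mol at B3LYP-D3(BJ)/def2-TZVP, differ by 4.1 kcal/mol; adding the median gives 30.0 kcal/mol and leaves 0.7 kcal/mol: within the allowance. This step is itself among the 50 steps counted.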